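At the reactant end of the path no bond has started to change, and the reaction as drawn is `C[c:8]1[n:10][cH:3][cH:2][n:5][n:1]1.C/[CH:11]=[CH:4]/C(F)(F)F>>C[C@:8]12[N:10]=[CH:3][C@H:2]([N:5]=[N:1]1)[C@H:11](C)[C@H:4]2C(F)(F)F`. The azine `C[c:8]1[n:10][cH:3][cH:2][n:5][n:1]1` is a six-membered ring of three nitrogen atoms and three carbon atoms. Going round that ring, C8 is joined to N10, N10 to C3, C3 to C2, C2 to N5, N5 to N1, and N1 back to C8. C8 carries a methyl group, while C3 and C2 each carry one hydrogen atom. The alkene `C/[CH:11]=[CH:4]/C(F)(F)F` is an open chain with its double bond between C4 and C11. C4 carries a trifluoromethyl group and one hydrogen atom, and C11 carries a methyl group and one hydrogen atom. As drawn, from left to right, this step is a Diels-Alder reaction of an azine with an alkene.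

Two new bonds join the two molecules. C8-C4 forms between the ring carbon with the methyl group and the alkene carbon with the trifluoromethyl group. C2-C11 forms between the ring carbon with the hydrogen atom and the alkene carbon with the methyl group. No bond breaks in this step: every other change is a change of order. C4-C11 drops to a single bond. Within the ring, C8-N1, C8-N10, N5-C2 and C3-C2 each drop to a single bond. N1-N5 rises to a double bond, and N10-C3 rises to a double bond.

The reacting ring carbons have different neighbours. C8 stands between the two nitrogen atoms N1 and N10, and C2 stands between the nitrogen atom N5 and the carbon atom C3. At the other end of the path lies the product `C[C@:8]12[N:10]=[CH:3][C@H:2]([N:5]=[N:1]1)[C@H:11](C)[C@H:4]2C(F)(F)F`, a bridged bicyclic structure with C8 and C2 as its bridgeheads. Three two-atom bridges link them: N10 and C3 joined by a double bond, N1 and N5 joined by a double bond, and C4 and C11 joined by a single bond. C8 now carries the methyl group, N1, N10 and C4, with no hydrogen atom, and C2 keeps its hydrogen atom. The methyl group on C8 and the trifluoromethyl group on C4 stand on neighbouring carbon atoms, as do the hydrogen atom on C2 and the methyl group on C11.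

Counted from the complex of the two partners, the energies are electronic, at B3LYP-D3(BJ)/def2-SVP in the gas phase; how far a bond has come is measured by the share made of its change in Wiberg bond order from end to end of the path. 27.7 kcal/mol up to the saddle point, -5.2 kcal/mol from end to end of the path. At the saddle point C8-C4 measures 2.18 Å (bond order 0.39) and C2-C11 measures 2.10 Å (bond order 0.42). At the saddle point the two forming bonds have come 43% of their way on the mean; its class, 210 steps computed alike, has a median of 42%, with eight of ten from 39% to 44%: this step lies at the upper edge of that span, within a point of its end. Cut in two at their median reaction energy, -7.0 kcal/mol, these steps part so: the more downhill half has its saddle points at a median of 41%, the other half at 43%: in this class the bonds have come less far at the saddle points of the more downhill steps; this step is of the less downhill half. Beside two other classes computed alike, from the most downhill on, each with its median reaction energy and the median of how far the bonds have come at its saddle points: a 1,3-dipolar cycloaddition of a nitrile ylide to an alkyne, 46 steps: -91.5 kcal/mol, 16%; a 4 pi electrocyclic ring closure of a pentadienyl cation, 43 steps: -19.5 kcal/mol, 29%; this step's class, 210 steps: -7.0 kcal/mol, 42%. On a next step of this step's class allow for 3 points to either side of the class's median: eight of ten or more of its steps lie within that; less far the more downhill that next step is. For steps of this kind the more reliable ωB97M-V/def2-TZVP puts the reaction energy about 6 kcal/mol lower than B3LYP-D3(BJ)/def2-SVP does, which would make it about -11 kcal/mol for this step. At ωB97M-V/def2-TZVP the median reaction energy for this step's class would be about -13 kcal/mol in place of -7.0 kcal/mol.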